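Begin at the reactant end of the path, before any bond has started to change. The step as drawn runs `CN1[CH2:5][CH:9]=[CH:4][CH2:3]1>>Cn1[cH:5][cH:9][cH:4][cH:3]1.[H][H]`. As drawn, from left to right, this step is a loss of dihydrogen from a five-membered ring (a 1,4-elimination across the ring).

Look at the left-hand side with me. What is the reactant, `CN1[CH2:5][CH:9]=[CH:4][CH2:3]1`? It is a neutral five-membered ring of one nitrogen and four carbons, with one carbon-carbon double bond and a methyl group on the nitrogen. Now walk round the ring. Start at the nitrogen and you pass C5, C9, C4 and C3, and the next atom brings you back to the nitrogen. So C5 and C3 each stand directly next to the nitrogen, and C9 and C4 are the two carbons of the double bond. C5 is a methylene carbon, carrying H5 and one further hydrogen. C3 is a methylene carbon too, carrying H3 and one further hydrogen.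

What else do you find at the reacting atoms? The carbons C5 and C3 carry hydrogens and nothing else beyond their ring bonds. The methyl group is the one group on the ring, and it sits on the nitrogen, the neighbour of both C5 and C3. C9 and C4 carry one hydrogen each.

Now cross to the right-hand side, where you find `Cn1[cH:5][cH:9][cH:4][cH:3]1` and `[H][H]`. The first product keeps the same five ring atoms and the methyl group on the nitrogen, and each ring carbon now carries one hydrogen. The second product is dihydrogen, made of H5 and H3.

Which bonds have to change? H5-C5 breaks. C3-H3 breaks. H5-H3 forms. That makes one bond formed and two broken, and both hydrogens of the new molecule come from the carbons next to the nitrogen.

And what happens in the ring itself? C5-C9 gains double-bond character. C4-C3 gains double-bond character. C9-C4 drops to a single bond. You can count the atoms on both sides: everything on the left reappears on the right, shared between the two products.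

How far a bond has come means the share that it has made of its change in Wiberg bond order between the path's two ends; energies are electronic, at B3LYP-D3(BJ)/def2-SVP, in the gas phase, counted from the minimum at the reactant end of the path. 45.2 kcal/mol is the barrier, +2.1 kcal/mol the reaction energy. At the saddle point H5-H3 measures 1.12 Å (bond order 0.39), H5-C5 measures 1.50 Å (bond order 0.48) and C3-H3 measures 1.50 Å (bond order 0.48). 45%: so far, on the mean, the three forming and breaking bonds have come at the saddle point; over 128 steps of the class, computed alike, the median is 47%, and the middle eight tenths run from 45% to 55%: this step lies at the lower edge of that span, within a point of its end. Halved at the median of their reaction energies, +10.1 kcal/mol, these steps show a median of 45% at the saddle points of the less uphill half and of 48% in the other half: in this class the bonds have come less far at the saddle points of the less uphill steps; this step is of the less uphill half. Its class beside two others computed alike, in the order of their median reaction energies; each gives that median and the median of how far the bonds have come at the saddle points: 123 steps of the kind a 1,3-dipolar cycloaddition of an azomethine ylide to an alkyne: -67.2 kcal/mol, 21%; 120 steps of the kind a propargyl Claisen-type [3,3]-sigmatropic rearrangement to an allene: -24.9 kcal/mol, 38%; this step's own class, 128 steps: +10.1 kcal/mol, 47%. Eight of ten or more of the steps of this step's class keep within 8 points of its median; allow for as much on a next step of the class; less far the less uphill that next step is.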